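The bonds to be made and broken are read off the labelled atoms of `COC(OC)[C:7]#[N+:8][CH-:4]/[C:2](C)=[N:6]/C>>COC(OC)[c:7]1[n:6](C)[c:2](C)[cH:4][n:8]1`. As drawn, from left to right, this step is a ring closure of a C-imidoyl nitrile ylide to an imidazole. C7-N6 is the bond to be made, and no pair of bonded atoms is parted outright. The reactant is an open chain of five heavy atoms, running from C7 through N8, C4 and C2 to N6. It is neutral overall but carries two formal charges, a plus on N8 and a minus on C4. At one end of the chain, C7 bears a dimethoxymethyl group and is joined to N8 by a triple bond. At the other end, N6 bears a methyl group and is joined to C2 by a double bond. C2 carries a methyl group of its own, and C4 carries one hydrogen. The product is a five-membered imidazole ring with no formal charges, and C7-N6 is the new bond that closes it. In the product as drawn, the triple bond C7-N8 has become a double bond, C2-N6 drops to a single bond, and C4-C2 rises to a double bond. Geometries, harmonic frequencies and energies are all computed at B3LYP-D3(BJ)/def2-SVP in the gas phase; both reaction energies are differences between the reactant and the product, each at its lowest located minimum, product side less reactant side; throughout this class one molecule becomes another. A correction of +2.8 kcal/mol leads from this step's reaction energy of -63.8 kcal/mol in electronic energy to -61.0 kcal/mol with zero-point energy. The correction is a change in zero-point energy, the energy that every vibration keeps even at absolute zero: no molecule is gained or lost here, so the correction reflects stiffer or softer vibrations, not more or fewer of them. Over 14,077 computed steps of every class in which one molecule becomes another (up to 26 non-hydrogen atoms), the middle one of the corrections is 0.0 kcal/mol; four in five stay between -0.9 kcal/mol and +1.8 kcal/mol; a step of an unknown class can go by its electronic reaction energy alone, give or take 1.8 kcal/mol. Within the class, over 43 counted steps, the correction has its median at +3.0 kcal/mol; +2.7 kcal/mol to +3.3 kcal/mol holds four of five; this step lies inside that range. The class's rule gives a further step's reaction energy with zero-point energy as its electronic reaction energy plus 3.0 kcal/mol, give or take 0.3 kcal/mol, that range's farthest reach from its median; the margins told here describe the correction's spread, not the reaction energy's accuracy. On this step the coarser rule adds nothing: -63.8 kcal/mol against -61.0 kcal/mol computed, 2.8 kcal/mol apart, outside the coarser rule's margin of 1.8 kcal/mol. By the class's median, -63.8 kcal/mol plus 3.0 kcal/mol, the estimate for this step is -60.8 kcal/mol: a gap of 0.2 kcal/mol to the computed -61.0 kcal/mol, inside the class's margin of 0.3 kcal/mol; on this step the class's rule is the closer of the two.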